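Start with what sits on the atoms that matter in `N#Cc1ccc([N:5]2[CH2:6][CH2:3][C:8]2=O)cc1`. N5 is the ring nitrogen, and besides its two ring bonds it carries a benzene ring, which bears a cyano group at the position opposite N5. C8 is the carbonyl carbon: it holds its oxygen by a double bond and is joined to N5 on one side and to C3 on the other. C3 and C6 are two methylene carbons, each with two hydrogens. The ring runs N5, C6, C3, C8 and back to N5, a four-membered ring. The step as drawn is `N#Cc1ccc([N:5]2[CH2:6][CH2:3][C:8]2=O)cc1>>N#Cc1ccc([N:5]=[C:8]=O)cc1.[CH2:6]=[CH2:3]`. The step drawn here, read from left to right, is a [2+2] cycloreversion of a beta-lactam to an alkene and an isocyanate. Two ring bonds break: C3-C8, between a methylene carbon and the carbonyl carbon, and C6-N5, between the other methylene carbon and the nitrogen. These two bonds share no atom, so the ring comes apart into two fragments. C3-C6 rises to a double bond, and that fragment is ethene. N5-C8 rises to a double bond, which leaves C8 with two double bonds, one to N5 and one to oxygen, and N5 with the benzene ring as its one substituent.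

Gas phase, electronic energies, barriers from the reactant at its lowest located minimum; the geometries come from B3LYP-D3(BJ)/def2-SVP. +0.3 kcal/mol: by so much this step's barrier moves from B3LYP/def2-SVP, 57.6 kcal/mol, to B3LYP-D3(BJ)/def2-SVP, 57.9 kcal/mol. The 43 steps of its class computed alike show 0.0 kcal/mol in the median for that change, eight of ten between -0.4 kcal/mol and +0.3 kcal/mol: this step lies at the upper edge of that span. The class's median move is small, 0.0 kcal/mol, so it is the allowance that counts; what carries over to a next step computed alike is the barrier at B3LYP/def2-SVP plus the class's median, with an allowance of 0.4 kcal/mol, as an estimate of the barrier at B3LYP-D3(BJ)/def2-SVP: of the steps counted, eight of ten or more bear that out. Left as it stands, this step's 57.6 kcal/mol at B3LYP/def2-SVP lies 0.3 kcal/mol from its barrier at B3LYP-D3(BJ)/def2-SVP; once the median is added the distance is 0.3 kcal/mol (the sum: 57.6 kcal/mol): within the allowance. This step belongs to the 43 steps counted.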